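Methyl, chlorine and a carbonyl oxygen are the groups that stand on or beside the reacting atoms in `C[C:5](/[CH:8]=[C:3](/Cl)[CH:9]=[CH2:7])=[C:1]=O>>C[C:5]1=[CH:8][C:3](Cl)=[CH:9][CH2:7][C:1]1=O`. The step drawn here, read from left to right, is a six-electron ring closure of a dienylketene to a cyclohexa-2,4-dienone.

The reactant `[CH2:7]=[CH:9]/[C:3](Cl)=[CH:8]\[C:5](C)=[C:1]=O` is an open chain with the ketene unit at one end. C1 carries the oxygen through a double bond and is joined to C5 by another double bond. C5 bears the methyl group and is singly bonded to C8. C8 carries one hydrogen and is doubly bonded to C3. C3 bears the chlorine atom and is singly bonded to C9. C9 carries one hydrogen and is doubly bonded to C7, and C7, with its two hydrogens, is the methylene end of the chain.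

The two atoms that meet are the ends of this carbon chain. C1 holds no hydrogen; its neighbours are the oxygen and C5, and the methyl group stands on that neighbour. C7 holds two hydrogens, and its one carbon neighbour, C9, holds a single hydrogen. The chlorine atom stands on neither reacting atom and on neither of their carbon neighbours: C3 lies two bonds from C7 and three from C1.

C1-C7 forms and links the two chain ends. A ring closes through C1, C5, C8, C3, C9 and C7. The product `C[C:5]1=[CH:8][C:3](Cl)=[CH:9][CH2:7][C:1]1=O` is a six-membered cyclic ketone. The double bonds of the chain shift their positions. C1-C5 drops to a single bond, while C5-C8 rises to a double bond. C8-C3 drops to a single bond, while C3-C9 rises to a double bond. C9-C7 drops to a single bond. The carbon-oxygen double bond stands on both sides of the reaction, and every hydrogen stays on the carbon that carried it. In the ring, C1 lies between C5 and C7, so the carbonyl carbon has the methyl-bearing C5 on one side and the methylene carbon C7 on the other. C3 keeps its chlorine atom and now shares a double bond with C9.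

How far a bond has come means the share that it has made of its change in Wiberg bond order between the path's two ends; energies are electronic, at B3LYP-D3(BJ)/def2-SVP, in the gas phase, counted from the minimum at the reactant end of the path. The barrier comes to 7.4 kcal/mol, the reaction energy to -33.8 kcal/mol. At the saddle point C1-C7 measures 2.24 Å (bond order 0.26). The 176 steps of its class, computed alike, have a median of 26% for how far the forming bond has come at the saddle point, and eight of ten lie between 24% and 29%; here it is 26%: this step lies inside that span. These steps split at their median reaction energy, -29.4 kcal/mol: the more downhill half has its saddle points at a median of 25%, the other half at 28%: in this class the bonds have come less far at the saddle points of the more downhill steps; this step is of the more downhill half. Three classes, computed alike and ordered by their median reaction energies, each with that median and, behind it, the median of how far the bonds have come at its saddle points: 69 steps of the kind a 1,3-dipolar cycloaddition of a nitrile oxide to a nitrile: -52.6 kcal/mol, 21%; this step's own class, 176 steps: -29.4 kcal/mol, 26%; 167 steps of the kind a [2+2] cycloreversion of a beta-lactone to a ketene and a carbonyl compound: +25.3 kcal/mol, 62%. In this step's class the bonds have come within 3 points of the class's median in eight of ten or more of the steps: so much to allow for on a next step of the class; less far the more downhill that next step is.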